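`C/[N+:3]([CH2-:4])=[CH:2]/C.C[C:9]#[C:8]c1ncco1`

Let us start with the bonds. We have two to make, C2-C8 and C4-C9, and the drawing shows no bond that has to break outright. Here is the step on the board: `C/[N+:3]([CH2-:4])=[CH:2]/C.C[C:9]#[C:8]c1ncco1>>C[N:3]1[CH2:4][C:9](C)=[C:8](c2ncco2)[C@H:2]1C`. The step drawn here, read from left to right, is a 1,3-dipolar cycloaddition of an azomethine ylide to an alkyne.

Take the left-hand species atom by atom. N3 carries the positive charge and a double bond to C2. C2 bears a methyl group and a hydrogen, N3 holds a methyl group of its own, and C4 is a methylene end with the negative charge. The three atoms C2, N3 and C4 thus form a chain, with charges drawn on N3 and C4. Its partner is an alkyne: C8 and C9 share the triple bond, C9 bears a methyl group, and C8 bears a five-membered ring holding one oxygen and one nitrogen.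

Now we read across the arrow. C2 ends up bonded to C8, and C4 to C9. In the product the ring runs N3, C4, C9, C8, C2 and back to N3, five atoms, with the methyl groups on C2, N3 and C9 still in place. C2-N3 drops to a single bond, and C8-C9, triple on the left, is a double bond on the right. The formal charges on N3 and C4 are gone.

For the numbers we agree on this: here the level is B3LYP-D3(BJ)/def2-SVP in the gas phase, energies are told in electronic energy and a barrier is measured from the complex of the two partners, save where something else is named. The charges are IAO charges and the bond orders are of Wiberg's kind, in the IAO basis.

Our eyes go to the pairs C2 with C8 and C4 with C9: the point at 3% of the stretch of the path in which the bonds change has an electronic energy at B3LYP-D3(BJ)/def2-SVP in the gas phase of 2.8 kcal/mol above the complex of the two partners, with 2.86 Å for C2-C8 (bond order 0.05), 2.68 Å for C4-C9 (0.10).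

Where does the transition state lie? The transition state lies at 23% of the stretch of the path in which the bonds change. How high is it? The climb comes out as a barrier of 5.1 kcal/mol at B3LYP-D3(BJ)/def2-SVP in the gas phase, in electronic energy, above the complex of the two partners. Beside it stands a barrier of 6.7 kcal/mol at ωB97M-V/def2-TZVP//B3LYP-D3(BJ)/def2-SVP in the gas phase, in electronic energy, above the complex of the two partners. How far have the bond changes come there? Judged by how far the bond changes have come at the transition state, 21% on average (under 40% early, over 60% late), the transition state is early; the per cent of the stretch says where it lies on the way, which is another measure. The path runs in one stage.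

We turn once more to C2-C8 and C4-C9, the two new bonds: the point at 97% of the stretch of the path in which the bonds change has an electronic energy at B3LYP-D3(BJ)/def2-SVP in the gas phase of 51.8 kcal/mol below the complex of the two partners, with 1.56 Å for C2-C8 (bond order 0.93), 1.53 Å for C4-C9 (0.98). The path goes on beyond the point at 97% of that stretch: the energy there is still 25.1 kcal/mol above the minimum at the product end of the path. The calculation gives a -76.9 kcal/mol reaction energy at B3LYP-D3(BJ)/def2-SVP in the gas phase, in electronic energy, between the minima at the two ends of the path.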